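The forecaster saw the drawn structures, the bonds that change, the level and the medium of the calculation. It saw no number. The reaction as drawn is `CC[N@@H+:8]([C@@H](C)[C@H]1COC(c2ccccc2)(c2ccccc2)O1)[C@@:1](Oc1ccccc1)(OC(C)(C)C)[O-:11].[c:3]1(cccc[nH:4]1)=[O:6]>>CC(C)(O[C@:1]([OH:11])(Oc1ccccc1)[N:8]([C@@H](C)[C@@H]1OC(c2ccccc2)(OC1)c1ccccc1)CC)C.[OH:6][c:3]1cccc[n:4]1`. As drawn, the step is a proton relay through 2-pyridone that turns a zwitterionic tetrahedral adduct into the neutral form.

In the substrate, N8 bears H8 and a formal positive charge, and O11 on C1 bears a formal negative charge. C1 also carries a phenoxy group and a tert-butoxy group. In the pyridone, H4 sits on N4 and O6 is doubly bonded to C3. Two bonds form, O11-H4 and H8-O6, and two break, N8-H8 and N4-H4. In the products, O11 bears the former H4, O6 bears the former H8, and N4 bears no hydrogen.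

The forecaster reasoned that separated charges would be poorly stabilised in the gas phase. It expected O11 to be a very strong base. It expected N8 to be unusually acidic because C1 would weaken the basicity of that nitrogen. Both transfers should be strongly downhill, even after paying for what the forecaster mistook for the less favourable tautomer of the pyridone; in the gas phase the hydroxy form is slightly the more stable one. The forecaster expected short contacts from H8 to O6 and from H4 to O11 in the reactants, so that few heavy atoms would need to move. The barrier should be mostly the cost of compressing the cyclic array of those contacts. The forecaster reasoned that H4 would transfer to O11 first, and that this would leave anionic character at O6. It expected O6 then to be a better acceptor for H8. Since the step should be strongly exothermic, the transition state should be early with respect to H8. H8 should be stretched from N8 but closer to N8 than to O6. The forecaster pictured N8-H8 as moderately elongated, and it pictured H8-O6 as a short contact that was not yet a bond.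

Both geometries and energies were computed with a neural network potential named OrbMol v2. The zero is the reactant-side minimum, with gas-phase electronic energy; in that minimum the molecules lie together as one complex. The step has a 1.0 kcal/mol reaction energy from one end of the path to the other, where the products stay together as one complex. At this level and from this zero, the step is slightly uphill, not strongly downhill as forecast. Its saddle point gives a barrier that comes to 7.3 kcal/mol. The blind guess of 4.0 kcal/mol for the barrier lies 3.3 kcal/mol under the calculated value. A single conformer and arrangement of the partners was followed, and a lower one may exist.

Now the geometry. The two bonds that break have N8-H8 of length 1.04 Å at the start of the path and an N4-H4 distance of 1.04 Å at the start of the path. The two bonds that form have O11-H4 at 0.99 Å at the path's product end and an H8-O6 distance of 0.99 Å at the path's product end. The Wiberg bond orders are those of GFN2-xTB. Around H4, the saddle point shows an O11-H4 bond order of 0.66 in the transition state and an N4-H4 bond order of 0.20. The heavy-atom bonds C1-O11 and O6-C3 appear with a C1-O11 bond order of 1.08 and an O6-C3 bond order of 1.32. Around H8, the computed structure has an N8-H8 bond order of 0.57 and an H8-O6 bond order of 0.31. The same proton sits on the nitrogen side with an N8-H8 distance of 1.18 Å at the saddle point. The guess of 1.17 Å for N8-H8 is 0.01 Å shorter than the calculated value. On the oxygen side, the calculation locates it with H8-O6 at 1.35 Å at the transition state. The guess of 1.42 Å for H8-O6 is 0.07 Å longer than the calculated value. The potential approximates ωB97M-V with def2-TZVPD. The energy of the saddle point was lowered by three tenths of a kcal/mol, to agree with DFT on similar steps. The electronic energies hold no zero-point energy, while a hydrogen moves in this step.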